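In `C[C:2]#[N+:8][CH2-:4].C[C:9]#[C:7]c1cccc(Cl)c1>>C[C:2]1=[N:8][CH2:4][C:7](c2cccc(Cl)c2)=[C:9]1C`, the methyl member, a methyl group sits on C2 of the dipole `[CH2-:4][N+:8]#[C:2]C`, while the alkyne `C[C:9]#[C:7]c1cccc(Cl)c1` carries a second methyl group on C9 and a chloroaryl ring on C7. The hydrogen member starts from `[CH:2]#[N+:8][CH2-:4]` and the same alkyne, with a hydrogen on C2 in place of the methyl group. The ring closes through C2, N8, C4, C7 and C9: C2-C9 forms, C4-C7 forms in the same step, and C9-C7, a triple bond in the alkyne, is a double bond in the product, as is C2-N8, a triple bond in the dipole. The varied group stands on an atom that gains a bond, and that bond ends on C9, the carbon with the other methyl group.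

From these structures the forecaster reasoned that a methyl group on C2 would bring only a weak electronic benefit toward this alkyne. It reasoned that the same group would stabilise the resting dipole and that more distortion would then be needed. It also expected the methyl on C2 to meet the methyl on C9 across the forming bond. The forecaster expected these penalties to outweigh the benefit and to leave the hydrogen member with the lower barrier; it guessed a size for the gap as well.

The level is ωB97M-V/def2-TZVP//B3LYP-D3(BJ)/def2-SVP in the gas phase and the energies are given in electronic energy, unless something else is named; a barrier is counted from the separated molecules. On the direction of the effect, the blind forecast that the hydrogen member would have the lower barrier does not hold: the barrier in electronic energy above the separated molecules at ωB97M-V/def2-TZVP//B3LYP-D3(BJ)/def2-SVP in the gas phase for the hydrogen member, 10.1 kcal/mol, is higher than that for the methyl member, 9.0 kcal/mol. The blind forecast of 2.0 kcal/mol for the gap by which the hydrogen member would lie below the other, both barriers taken in electronic energy above the separated molecules at ωB97M-V/def2-TZVP//B3LYP-D3(BJ)/def2-SVP in the gas phase, came out 3.1 kcal/mol too large. Set side by side, the barrier in electronic energy above the separated molecules at ωB97M-V/def2-TZVP//B3LYP-D3(BJ)/def2-SVP in the gas phase of the methyl member lies 1.1 kcal/mol below that of the hydrogen member.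

The new bond at the changed atom is C2-C9, and the other new bond is C4-C7. The optimised structures show lengths of 2.35 Å for C2-C9 and 2.60 Å for C4-C7 at the transition state of the methyl member, beside lengths of 2.34 Å for C2-C9 and 2.53 Å for C4-C7 at the transition state of the hydrogen member. Charges are IAO charges and bond orders are Wiberg bond orders in the IAO basis, at B3LYP-D3(BJ)/def2-SVP. The two members are about the same in the C2-C9 distance, the charge on C9 and the charge on C7, all at the transition state. At the changed atom itself, the charge on C2 at the transition state of the hydrogen member, -0.11 e, is more negative than that at the transition state of the methyl member, 0.05 e. The methylene end C4 carries -0.23 e on C4 at the transition state of the methyl member, beside -0.21 e on C4 at the transition state of the hydrogen member. The transition state is early in both members. C2-C9 and C4-C7 are about equally far along at the transition state of the hydrogen member.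

The methyl member closes to `C[C:2]1=[N:8][CH2:4][C:7](c2cccc(Cl)c2)=[C:9]1C` and the hydrogen member to `C[C:9]1=[C:7](c2cccc(Cl)c2)[CH2:4][N:8]=[CH:2]1`. For these end points, the reaction energy in electronic energy between the separate, relaxed molecules of the two sides at ωB97M-V/def2-TZVP//B3LYP-D3(BJ)/def2-SVP in the gas phase for the hydrogen member, -93.2 kcal/mol, is higher than that for the methyl member, -95.3 kcal/mol. Back at the saddle points, C4-C7 at the transition state of the methyl member, 2.60 Å, is longer than that bond at the transition state of the hydrogen member, 2.53 Å. Does the barrier go along with the C4-C7 distance at the transition state?

In this pair the lower barrier in electronic energy above the separated molecules at ωB97M-V/def2-TZVP//B3LYP-D3(BJ)/def2-SVP in the gas phase goes with the longer C4-C7 distance at the transition state.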